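Which bonds have to be made and broken in `c1ccc(O[C:4]([CH:10]=[C:3]=[O:7])=[O:1])cc1.C[C:8](CF)=[O:5]>>C[C@@:8]1(CF)[O:1][C:4](Oc2ccccc2)=[CH:10][C:3](=[O:7])[O:5]1`? Two bonds form, O1-C8 and C3-O5, and each of them joins one reactant to the other. Does anything leave? No: every atom of both reactants stands in the product, so this is an addition, and the bonds that give way are double bonds that become single ones. C8-O5 drops to a single bond. O1-C4 drops to a single bond. C10-C3 drops to a single bond. One bond goes the other way: C4-C10 rises to a double bond.

Now read the two reactants. In `[O:7]=[C:3]=[CH:10][C:4](=[O:1])Oc1ccccc1`, C3 is the carbon of a ketene unit that carries O7, and it is doubly bonded to C10. C10 bears one hydrogen and is joined to C4, the carbonyl carbon of a phenyl ester, with O1 as its carbonyl oxygen. In `C[C:8](=[O:5])CF`, C8 is a ketone carbon bearing a methyl group and a fluoromethyl group, and O5 is its oxygen.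

What do the two new bonds do to this skeleton? Walk along it: from C8 to O1, on to C4, then C10, then C3, then O5 and back to C8. That path is a closed loop of six atoms, so `C[C@:8]1(CF)[O:5][C:3](=[O:7])[CH:10]=[C:4](Oc2ccccc2)[O:1]1` carries a six-membered ring with two oxygens in it, O1 and O5, both on C8. Which groups ride along? The phenoxy group stays on C4, and C4 is now one end of the ring's carbon-carbon double bond. C10 keeps its hydrogen. O7 stays on C3 as a carbonyl oxygen outside the ring. C8 keeps its methyl and fluoromethyl groups, and with O1 and O5 as its other two neighbours it is a stereocentre, drawn as one enantiomer.

How high is the barrier for this reorganisation of bonds? No structure was relaxed in a solvent: each number there rests on single points at the gas-phase geometries and is set against the gas phase; energies are electronic, at B3LYP-D3(BJ)/def2-SVP, the barrier counted from the complex of the two partners; 0.5 kcal/mol or less counts as about the same. The calculation gives a barrier of 9.7 kcal/mol in the gas phase. For acetonitrile, the conductor-like model lowers the barrier by 0.4 kcal/mol; SMD lowers it by 1.3 kcal/mol: the first counts as about the same as in the gas phase. For toluene, the conductor-like model lowers the barrier by 0.2 kcal/mol; SMD lowers it by 0.7 kcal/mol: the first counts as about the same as in the gas phase. Acetonitrile and toluene leave the barrier about where the other does, 0.2 kcal/mol apart, both in the conductor-like model. Charges are IAO charges. The labelled atoms as drawn are C3, C4, C8, C10, O1, O5 and O7, and at them O1-C8 and C3-O5 form, C8-O5, O1-C4 and C10-C3 drop to single bonds, and C4-C10 rises to a double bond. The labelled atoms bear about as much charge, whatever its sign, at the transition state as at the reactant end of the path. Take 100 steps computed alike whose labelled atoms bear about as much charge, signs aside, at the transition state: acetonitrile in the conductor-like model lowers the barrier in 46 of them, leaves it about the same in 36 and raises it in 18; this step is among the 36 with about the same barrier; in SMD acetonitrile lowers this step's barrier.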